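Start with the groups on the reacting atoms of this reaction, as drawn: `c1ccc([C@@H:4]2[C:1](C3CC3)=[CH:9][CH2:7][N:8]=[N:5]2)cc1>>c1ccc(/[CH:4]=[C:1](/C2CC2)[CH:9]=[CH2:7])cc1.[N:5]#[N:8]`. As drawn, from left to right, this step is a retro-Diels-Alder loss of dinitrogen from a 3,6-dihydropyridazine to a diene.

What sits on C4? A phenyl group and one hydrogen, and C4 is a stereocentre as drawn. Next to it stands C1, which carries a cyclopropyl group. And at the other end of the nitrogen pair? There you find C7, a methylene carbon with two hydrogens, joined to C9, which has one hydrogen.

The molecule on the left, `[CH:9]1=[C:1](C2CC2)[C@@H:4](c2ccccc2)[N:5]=[N:8][CH2:7]1`, is a six-membered ring, and you can walk it once: C4, C1, C9, C7, N8, N5. It holds two double bonds, C1-C9 and N5-N8. On the right you find two molecules. One is the open-chain diene `[CH2:7]=[CH:9]/[C:1](=[CH:4]\c1ccccc1)C1CC1`, with the phenyl group on C4, the cyclopropyl group on C1 and C7 as a methylene end. The other is dinitrogen, `[N:5]#[N:8]`, made of N5 and N8 alone.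

Which bonds are gone? Two break: C4-N5 and C7-N8, the links between the nitrogen pair and the carbon chain. Which bonds are new? No two atoms are joined on the right that were unjoined on the left. What you see instead is a new order in bonds already there. C4-C1 rises to a double bond. C9-C7 rises to a double bond. C1-C9 drops to a single bond. N5-N8, a double bond on the left, is a triple bond on the right.

Both levels are run on one set of geometries, from B3LYP-D3(BJ)/def2-SVP; the energies are electronic, in the gas phase; a reaction energy is the difference between the separate, relaxed molecules of the two sides. The reaction energy of this step is -37.2 kcal/mol at B3LYP/def2-SVP, -31.1 kcal/mol at B3LYP-D3(BJ)/def2-SVP; that is a shift of +6.1 kcal/mol. Over 345 counted steps of this class, the median shift is +3.9 kcal/mol, with eight of ten between +3.3 kcal/mol and +5.6 kcal/mol; this step, one of those counted, lies over that span. As to a further step of the class, the class's rule gives that step's reaction energy at B3LYP-D3(BJ)/def2-SVP as the one at B3LYP/def2-SVP plus 3.9 kcal/mol, give or take 1.7 kcal/mol, that span's farthest reach from its median; what the margin covers is the shift's spread among the counted steps, not the error of either level. Worked on this step, -37.2 kcal/mol plus 3.9 kcal/mol makes -33.3 kcal/mol; at B3LYP-D3(BJ)/def2-SVP the calculation gives -31.1 kcal/mol; the difference, 2.2 kcal/mol, is outside the margin.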